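How much does the barrier of this step depend on the kind of calculation, and what do I allow for on a next step of the same kind?

Start with the bonds to be made and broken, which the labels on this drawing pick out: `C[N-:1][N+:9]#[C:6]C(F)(F)F.N#C[C:2](C#N)=[CH2:7]>>C[N:1]1[N:9]=[C:6](C(F)(F)F)[CH2:7][C:2]1(C#N)C#N`. The step drawn here, read from left to right, is a 1,3-dipolar cycloaddition of a nitrile imine to an alkene. Two bonds form, C6-C7 and N1-C2. As drawn, no bond breaks outright. C7-C2 drops to a single bond.

Now look at each molecule in turn. The nitrile imine is `C[N-:1][N+:9]#[C:6]C(F)(F)F`. Its three-atom chain runs from N1, which carries a methyl group and the formal negative charge, through N9, which carries the formal positive charge, to C6. That carbon is joined to N9 by a triple bond and bears a trifluoromethyl group. The two ends of the chain, N1 and C6, are the atoms that take up the new bonds.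

The alkene is `N#C[C:2](C#N)=[CH2:7]`. Its double bond joins C2 and C7. C2 carries two cyano groups, and C7 is a methylene end with two hydrogens. The drawing pairs the atoms in one particular way: the methylated nitrogen N1 bonds to C2, the carbon with the two cyano groups, and C6, the carbon with the trifluoromethyl group, bonds to the methylene carbon C7.

What is new in the product, `C[N:1]1[N:9]=[C:6](C(F)(F)F)[CH2:7][C:2]1(C#N)C#N`, is a five-membered ring closed by those two bonds, with two adjacent nitrogens. Both formal charges are gone, and the triple bond at C6 is now a double bond to N9.

Counted from the complex of the two partners: electronic energies, gas phase, geometries from B3LYP-D3(BJ)/def2-SVP throughout. Counted from the separated molecules this step's barrier at B3LYP/def2-SVP is negative, -0.1 kcal/mol: the two first bind to a complex 3.0 kcal/mol below them, and the saddle point still lies below where they started; so the barriers here count from that complex. One caution: in a basis of this size each partner borrows the other's basis functions once the two are close, which lowers the complex and the transition state by a few kcal/mol against the separated molecules (basis-set superposition). The barrier of this step: 2.9 kcal/mol at B3LYP/def2-SVP; 1.4 kcal/mol at B3LYP-D3(BJ)/def2-SVP; the move, -1.5 kcal/mol. The 285 steps of its class computed alike show -2.2 kcal/mol in the median for that change, eight of ten between -3.2 kcal/mol and -1.2 kcal/mol: this step lies inside that span. A next step of this class computed alike: its barrier at B3LYP/def2-SVP plus the class's median, give or take 1.0 kcal/mol, is what to expect at B3LYP-D3(BJ)/def2-SVP: it held in eight of ten or more of these steps. For this step the sum is 0.7 kcal/mol and the barrier at B3LYP-D3(BJ)/def2-SVP 1.4 kcal/mol: 0.7 kcal/mol apart, within the allowance; taken as it is, the barrier at B3LYP/def2-SVP misses that at B3LYP-D3(BJ)/def2-SVP by 1.5 kcal/mol; this step is one of the 285 steps counted.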